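The reaction `CO[C:9](=[O:6])[N-:1][N+:4]#[C:8]c1ccc(C(C)=O)cc1>>CO[c:9]1[o:6][c:8](-c2ccc(C(C)=O)cc2)[n:4][n:1]1` starts from a molecule in which the carbonyl carbon C9 bears a methoxy group and the carbonyl oxygen O6, while C8 bears a benzene ring with an acetyl group para to it. C9 is bonded to N1, which carries a formal negative charge. N1 is bonded to N4, which carries a formal positive charge, and N4 is joined to C8 by a triple bond. The reactant is neutral overall, and O6 and C8 stand at the two ends of the open chain O6, C9, N1, N4, C8. In the reaction these two ends join: C8-O6 forms, between the carbonyl oxygen and the carbon that holds the benzene ring. No bond breaks as drawn. C9-O6 drops to a single bond, N1-C9 rises to a double bond, and C8-N4 drops from a triple to a double bond, while the formal charges on N1 and N4 disappear. The product has a new five-membered ring that contains one oxygen, two nitrogens and two carbons. On this ring, C8 now bears the benzene ring and C9 the methoxy group. A card (a summary in numbers, counted over reactions of one class) of this reaction's class rests on 31 reactions that we have computed ourselves; each is, as drawn, a ring closure of an N-acyl nitrile imine to a 1,3,4-oxadiazole; all of them start from a nitrile imine with a methoxycarbonyl group on the end nitrogen and a carbon group on the nitrile carbon. Energies are electronic energies at ωB97M-V/def2-TZVP//B3LYP-D3(BJ)/def2-SVP in the gas phase; a barrier counts from the minimum at the reactant end of the path. Eight of ten barriers of the card lie between 6.4 kcal/mol and 7.9 kcal/mol; the median is 7.0 kcal/mol. Tried on its own members, each left out in turn, the median of the others misses the calculated barrier by 0.6 kcal/mol on the mean; 90% of these estimates lie within two kcal/mol. Without this reaction in the count the card's median, its estimate, is 7.0 kcal/mol. 7.0 kcal/mol is the barrier from this reaction's own calculation. That lies inside the span of the card's middle eight tenths. The estimate came out exactly right, to the tenth; the card's mean error is 0.6 kcal/mol. At the saddle point, eight of ten of the card's reactions show C8-O6 at 2.17 Å to 2.24 Å; estimate 2.23 Å, calculation 2.23 Å.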